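The azide `Cc1ccc([N:3]=[N+:8]=[N-:7])cc1` carries its chain of three nitrogen atoms on a benzene ring, opposite a methyl group. N3 is the nitrogen bonded to the ring, N8 is the middle atom with the formal positive charge, and N7 is the terminal atom with the formal negative charge. The partner `C[C:6]1=[CH:9]C1` is a ring of three carbon atoms with one double bond, C6-C9. C6 bears a methyl group, C9 bears a hydrogen atom, and a methylene group joins the two.

With labels the step reads `Cc1ccc([N:3]=[N+:8]=[N-:7])cc1.C[C:6]1=[CH:9]C1>>Cc1ccc([N:3]2[N:8]=[N:7][C@H:9]3C[C@@:6]23C)cc1`. Two bonds form: N3-C6 forms at the methyl-bearing carbon and N7-C9 forms at the carbon with the hydrogen. In the drawn product `Cc1ccc([N:3]2[N:8]=[N:7][C@H:9]3C[C@:6]32C)cc1`, C6-C9 drops to a single bond and N3-N8 drops to a single bond, while the small carbon ring stays closed and shares an edge with the new nitrogen-containing ring. At the saddle point the reacting atoms N3, N8, N7, C9 and C6 form a ring of five atoms.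

The saddle point and the minima on both sides were optimised at B3LYP-D3(BJ)/def2-SVP in the gas phase; the other two levels are single points on those structures. How high is the barrier of this step, and by how much does the number differ when the level is exchanged? How much energy does the step release at each level?

The convention comes before any energy: unless something else is named, an energy here is an electronic energy at B3LYP-D3(BJ)/def2-SVP in the gas phase, and a barrier is counted from the separated molecules. The shifts are taken in the order of the levels' names, with the basis set kept for the opening comparison. In the calculation, going from B3LYP-D3(BJ)/def2-SVP to ωB97X-D/def2-SVP//B3LYP-D3(BJ)/def2-SVP, in electronic energy in the gas phase, raises the barrier, counted from the separated molecules, by 4.1 kcal/mol. With the triple-zeta basis set as well, going from B3LYP-D3(BJ)/def2-SVP to ωB97X-D/def2-TZVP//B3LYP-D3(BJ)/def2-SVP, in electronic energy in the gas phase, raises the barrier, counted from the separated molecules, by 7.5 kcal/mol.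

The barriers themselves stand in the same order: keeping the structures of the saddle point and of the minima on both sides as B3LYP-D3(BJ)/def2-SVP gave them, the barrier in electronic energy above the separated molecules in the gas phase is 9.4 kcal/mol at B3LYP-D3(BJ)/def2-SVP, 13.4 kcal/mol at ωB97X-D/def2-SVP and 16.9 kcal/mol at ωB97X-D/def2-TZVP.

The reaction energies form a separate set. At the geometry's own level the computed value is a -50.9 kcal/mol reaction energy in electronic energy between the separate, relaxed molecules of the two sides at B3LYP-D3(BJ)/def2-SVP in the gas phase. The second level yields a -58.2 kcal/mol reaction energy in electronic energy between the separate, relaxed molecules of the two sides at ωB97X-D/def2-SVP//B3LYP-D3(BJ)/def2-SVP in the gas phase. The third level yields a -51.7 kcal/mol reaction energy in electronic energy between the separate, relaxed molecules of the two sides at ωB97X-D/def2-TZVP//B3LYP-D3(BJ)/def2-SVP in the gas phase.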